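How high is the barrier of the step `COC/[CH:6]=[CH:5]/[CH:7]=[CH2:2].C/[CH:3]=[CH:9]/[N+](=O)[O-]>>COC[C@H:6]1[CH:5]=[CH:7][CH2:2][C@H:3](C)[C@H:9]1[N+](=O)[O-]`, and how far does that number differ from one level of theory to another?

Two new bonds have to form, C2-C3 and C6-C9. In the chain of C2, C7, C5 and C6, the bonds C5-C6 and C2-C7 each drop to a single bond, and C7-C5 rises to a double bond. On the other molecule, C3-C9 drops to a single bond. C6 carries the methoxymethyl group, C3 a methyl group and C9 the nitro group. All three groups stay on the new six-membered ring, which also holds C5, C7 and C2.

The step drawn here, read from left to right, is a Diels-Alder reaction.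

At the saddle point the reacting atoms form a ring of six atoms, and the arrangement is endo, with the nitro group as reference. This saddle point and the minima on both sides were optimised at B3LYP-D3(BJ)/def2-SVP in the gas phase, and every other level is a single point on those geometries. What barrier does the level of the geometry give? What do the other levels give for this same saddle point? Which way does each of them stand from the first, and by how much?

Unless something else is named, barriers are counted from the separated molecules and given in electronic energy, in the gas phase, at B3LYP-D3(BJ)/def2-SVP. The level of the geometry itself gives a barrier of 6.6 kcal/mol at B3LYP-D3(BJ)/def2-SVP in the gas phase, in electronic energy, above the separated molecules. Removing the dispersion term leaves the basis set in place, and on those geometries the calculation then yields a barrier of 19.1 kcal/mol at B3LYP/def2-SVP//B3LYP-D3(BJ)/def2-SVP in the gas phase, in electronic energy, above the separated molecules. With the dispersion term back, the next question concerns the basis set, and a second one brings a barrier of 6.6 kcal/mol at B3LYP-D3(BJ)/6-31G(d)//B3LYP-D3(BJ)/def2-SVP in the gas phase, in electronic energy, above the separated molecules. A third basis set under the same functional comes out with a barrier of 12.2 kcal/mol at B3LYP-D3(BJ)/def2-TZVP//B3LYP-D3(BJ)/def2-SVP in the gas phase, in electronic energy, above the separated molecules. Keeping that basis set and turning to a different functional, the calculation arrives at a barrier of 13.3 kcal/mol at M06-2X/def2-TZVP//B3LYP-D3(BJ)/def2-SVP in the gas phase, in electronic energy, above the separated molecules. The remaining level brings a new functional and a new basis set at once, and it has a barrier of 13.6 kcal/mol at ωB97X-D/6-311+G(d,p)//B3LYP-D3(BJ)/def2-SVP in the gas phase, in electronic energy, above the separated molecules.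

What of the energy of the whole step, from the separate reactants to the ring? The level of the geometry has a -46.1 kcal/mol reaction energy at B3LYP-D3(BJ)/def2-SVP in the gas phase, in electronic energy, between the separate, relaxed molecules of the two sides. Removing the dispersion term, the calculation on those geometries comes to a -34.9 kcal/mol reaction energy at B3LYP/def2-SVP//B3LYP-D3(BJ)/def2-SVP in the gas phase, in electronic energy, between the separate, relaxed molecules of the two sides. The second basis set yields a -45.6 kcal/mol reaction energy at B3LYP-D3(BJ)/6-31G(d)//B3LYP-D3(BJ)/def2-SVP in the gas phase, in electronic energy, between the separate, relaxed molecules of the two sides, and the third has a -37.1 kcal/mol reaction energy at B3LYP-D3(BJ)/def2-TZVP//B3LYP-D3(BJ)/def2-SVP in the gas phase, in electronic energy, between the separate, relaxed molecules of the two sides. Turning to the other functional on that third basis set, the computed value is a -45.5 kcal/mol reaction energy at M06-2X/def2-TZVP//B3LYP-D3(BJ)/def2-SVP in the gas phase, in electronic energy, between the separate, relaxed molecules of the two sides. The remaining level ends the series with a -48.5 kcal/mol reaction energy at ωB97X-D/6-311+G(d,p)//B3LYP-D3(BJ)/def2-SVP in the gas phase, in electronic energy, between the separate, relaxed molecules of the two sides.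

That leaves the barrier shifts against the level of the geometry, taken in the same order. For the level with the dispersion term removed, in electronic energy in the gas phase, the change from B3LYP-D3(BJ)/def2-SVP to B3LYP/def2-SVP//B3LYP-D3(BJ)/def2-SVP raises the barrier, counted from the separated molecules, by 12.5 kcal/mol. For the second basis set, in electronic energy in the gas phase, the change from B3LYP-D3(BJ)/def2-SVP to B3LYP-D3(BJ)/6-31G(d)//B3LYP-D3(BJ)/def2-SVP moves the barrier, counted from the separated molecules, by 0.0 kcal/mol: the two values count as about the same. For the third basis set, in electronic energy in the gas phase, the change from B3LYP-D3(BJ)/def2-SVP to B3LYP-D3(BJ)/def2-TZVP//B3LYP-D3(BJ)/def2-SVP raises the barrier, counted from the separated molecules, by 5.6 kcal/mol. Turning to the other functional on that basis set, in electronic energy in the gas phase, the change from B3LYP-D3(BJ)/def2-SVP to M06-2X/def2-TZVP//B3LYP-D3(BJ)/def2-SVP raises the barrier, counted from the separated molecules, by 6.7 kcal/mol. For the remaining level, in electronic energy in the gas phase, the change from B3LYP-D3(BJ)/def2-SVP to ωB97X-D/6-311+G(d,p)//B3LYP-D3(BJ)/def2-SVP raises the barrier, counted from the separated molecules, by 7.0 kcal/mol.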